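Here is the step as drawn, so begin by reading its bonds: `FC(F)(F)[C:3]1=[C:4](Oc2ccccc2)[C@@H:5]2CC[C@H:9]1[C:1]2=[O:7]>>[O+:7]#[C-:1].FC(F)(F)[C:3]1=[CH:9]CC[CH:5]=[C:4]1Oc1ccccc1`. Two bonds have to break, C5-C1 and C9-C1, and these are the two bonds that tie C1 to the rest of the skeleton. What happens to the carbons left behind? C5-C4 rises to a double bond, C3-C9 rises to a double bond, and C4-C3 drops to a single bond. C1 leaves with O7 as carbon monoxide, `[C-]#[O+]`, and C1-O7 rises to a triple bond. The diene `FC(F)(F)C1=CCCC=C1Oc1ccccc1` is a six-membered ring with the trifluoromethyl group and the phenoxy group on neighbouring carbons. As drawn, from left to right, this step is a cheletropic loss of carbon monoxide from a cyclic ketone to a diene.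

So what do you want to know? How high is the saddle point between these structures? From which point do you count it? And how far does the number move when you change the method, or put a continuum around the molecule?

You need a convention before any number. Unless something else is named, an energy here is an electronic energy at ωB97M-V/def2-TZVP on geometries from B3LYP-D3(BJ)/def2-SVP in the gas phase, and a barrier is counted from the reactant at its lowest located minimum. The calculation gives this step a barrier of 36.5 kcal/mol in electronic energy above the reactant at its lowest located minimum at ωB97M-V/def2-TZVP//B3LYP-D3(BJ)/def2-SVP in the gas phase.

Does that number stand alone? Ask where the count begins. The path itself ends in a minimum of its own on the reactant side, and you can start from there. The same saddle point then carries a barrier of 36.8 kcal/mol in electronic energy above the minimum at the reactant end of the path at ωB97M-V/def2-TZVP//B3LYP-D3(BJ)/def2-SVP in the gas phase.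

Now keep the geometries and change the method for the energy. What becomes of the barrier? The barrier in electronic energy above the reactant at its lowest located minimum in the gas phase, always with the saddle point and the minima on both sides as optimised at B3LYP-D3(BJ)/def2-SVP, comes to 34.0 kcal/mol at B3LYP-D3(BJ)/def2-SVP, 32.7 kcal/mol at B3LYP/6-31G(d), 39.0 kcal/mol at ωB97X-D/6-311+G(d,p), 38.5 kcal/mol at ωB97X-D/def2-TZVP and 36.5 kcal/mol at ωB97M-V/def2-TZVP. Next, take these values one by one against the level that supplied the geometries. Going from B3LYP-D3(BJ)/def2-SVP to B3LYP/6-31G(d)//B3LYP-D3(BJ)/def2-SVP, in electronic energy in the gas phase, lowers the barrier, counted from the reactant at its lowest located minimum, by 1.4 kcal/mol. The second comparison is of the same kind: going from B3LYP-D3(BJ)/def2-SVP to ωB97X-D/6-311+G(d,p)//B3LYP-D3(BJ)/def2-SVP, in electronic energy in the gas phase, raises the barrier, counted from the reactant at its lowest located minimum, by 5.0 kcal/mol. The third runs the same way: going from B3LYP-D3(BJ)/def2-SVP to ωB97X-D/def2-TZVP//B3LYP-D3(BJ)/def2-SVP, in electronic energy in the gas phase, raises the barrier, counted from the reactant at its lowest located minimum, by 4.5 kcal/mol.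

So far the molecule has been alone. What happens when you surround it? You have two solvents here, each in two continuum models, and that makes four shifts to read. For the first solvent, going from the gas phase to a conductor-like polarizable continuum model of acetonitrile at B3LYP-D3(BJ)/def2-SVP, in electronic energy, moves the barrier, counted from the reactant at its lowest located minimum, by 0.7 kcal/mol, which counts as about the same. In its second model, going from the gas phase to the SMD (solvation model based on density) continuum model of acetonitrile at B3LYP-D3(BJ)/def2-SVP, in electronic energy, raises the barrier, counted from the reactant at its lowest located minimum, by 2.0 kcal/mol. Turn to the other solvent, and going from the gas phase to a conductor-like polarizable continuum model of toluene at B3LYP-D3(BJ)/def2-SVP, in electronic energy, moves the barrier, counted from the reactant at its lowest located minimum, by 0.5 kcal/mol, which counts as about the same. In its second model, going from the gas phase to the SMD (solvation model based on density) continuum model of toluene at B3LYP-D3(BJ)/def2-SVP, in electronic energy, raises the barrier, counted from the reactant at its lowest located minimum, by 1.7 kcal/mol.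

Where does the step lead? The step has a 5.6 kcal/mol reaction energy in electronic energy between the minima at the two ends of the path at B3LYP-D3(BJ)/def2-SVP in the gas phase. It also has a 3.7 kcal/mol reaction energy in electronic energy between the minima at the two ends of the path at ωB97M-V/def2-TZVP//B3LYP-D3(BJ)/def2-SVP in the gas phase.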